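How far along its path does the saddle point of this step lie, how does that go with the reaction energy, and does this step go with its class?

At the reactant end of the path, before any bond has started to change, the atoms stand as on the left of this scheme: `Cl[C:1]#[N+:6][N-:7]c1ccccc1.c1coc([CH:4]=[O:2])n1>>Cl[C:1]1=[N:6][N:7](c2ccccc2)[C@H:4](c2ncco2)[O:2]1`.

As drawn, from left to right, this step is a 1,3-dipolar cycloaddition of a nitrile imine to a carbonyl group.

The first partner, `Cl[C:1]#[N+:6][N-:7]c1ccccc1`, is built on a chain of three atoms, C1, N6 and N7. A triple bond is drawn between C1 and N6, and a single bond between N6 and N7. The formal charges are positive on N6 and negative on N7. C1 bears a chlorine atom and N7 bears a phenyl group; N6 carries no substituent. The second partner, `[O:2]=[CH:4]c1ncco1`, is an aldehyde. Its carbon C4 has a double bond to O2, one hydrogen and an oxazole ring. That ring is five-membered and holds one oxygen and one nitrogen. It is joined to C4 through the ring carbon that stands between those two heteroatoms, so the atom next to C4 is itself bonded to both.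

Two new bonds join the partners. C1-O2 forms between the chlorine-bearing carbon and the carbonyl oxygen. N7-C4 forms between the phenyl-bearing nitrogen and the aldehyde carbon. O2-C4 drops to a single bond. C1-N6 is drawn as a triple bond on the left and as a double bond on the right. N6-N7 is drawn single on both sides. No atom leaves: the product `ClC1=NN(c2ccccc2)[C@H](c2ncco2)O1` holds every atom of both partners, and it carries no formal charges.

In that product a ring closes through C1, N6, N7, C4 and O2. The chlorine stays on C1, which now has O2 as a neighbour and a double bond to N6. The phenyl group stays on N7, which is now bonded to N6 and C4. C4 keeps its hydrogen and its oxazole ring and now bears four different groups, drawn in one configuration. In the calculation, the reacting atoms form a ring of five atoms at the saddle point.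

A bond's progress is the share made of its change in Wiberg bond order from end to end of the path; the energies, electronic, in the gas phase, at B3LYP-D3(BJ)/def2-SVP, count from the complex of the two partners.

The barrier comes to 6.3 kcal/mol, the reaction energy to -44.5 kcal/mol.

At the saddle point C1-O2 measures 2.04 Å (bond order 0.26) and N7-C4 measures 2.33 Å (bond order 0.22).

On the mean the two forming bonds have come 23% of their way at the saddle point; the 54 steps of its class computed alike show a median of 26%, eight of ten between 25% and 29%: this step lies under the lower end of that span.

These steps split at their median reaction energy, -42.9 kcal/mol: the more downhill half has its saddle points at a median of 26%, the other half at 27%: within a point of each other: in this class the two halves do not part; this step is of the more downhill half.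

Beside two other classes computed alike, from the most downhill on, each with its median reaction energy and the median of how far the bonds have come at its saddle points: this step's own class, 54 steps: -42.9 kcal/mol, 26%; 50 steps of the kind a 1,3-dipolar cycloaddition of a nitrile oxide to a carbonyl group: -28.4 kcal/mol, 30%; 50 steps of the kind a 1,2-shift of silicon from carbon to oxygen in an acylsilane: +32.5 kcal/mol, 56%.

In this step's class the bonds have come within 3 points of the class's median in eight of ten or more of the steps: so much to allow for on a next step of the class. For steps of this kind the more reliable ωB97M-V/def2-TZVP puts the reaction energy about 8 kcal/mol lower than B3LYP-D3(BJ)/def2-SVP does, which would make it about -52 kcal/mol for this step. At ωB97M-V/def2-TZVP the median reaction energy for this step's class would be about -51 kcal/mol in place of -42.9 kcal/mol. At ωB97M-V/def2-TZVP the median reaction energy for the 1,3-dipolar cycloaddition of a nitrile oxide to a carbonyl group would be about -38 kcal/mol in place of -28.4 kcal/mol.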